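The question is how high the barrier of the step `[BH3-:5][NH3+:3].COC[C:2](c1ccccc1)=[O:4]>>[BH2:5][NH2:3].COC[C@@H:2](c1ccccc1)[OH:4]` stands and how its transition state looks.

The forecaster pictured the hydride H5 moving from boron to C2 and the proton H3 moving from nitrogen to O4. The step drawn here, read from left to right, is a transfer of two hydrogens from an amine borane to a carbonyl group. Partner A is `[BH3-:5][NH3+:3]`, which bears H3, N3, B5 and H5, and partner B is `COC[C:2](=[O:4])c1ccccc1`, which bears C2 and O4.

The drawn structures give the following starting point. Boron and nitrogen are bonded in partner A, with a formal minus on B5 and a formal plus on N3. B5 carries three hydrogens, H5 among them, and N3 carries three, H3 among them. C2 in partner B carries the phenyl ring and the methoxymethyl group and is double-bonded to O4. H3-O4 and H5-C2 form, H3-N3 and B5-H5 break, and C2-O4 drops to a single bond.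

The forecaster reasoned that the boron-hydrogen bond would be weak and that the hydride would be strongly polarized toward the electrophilic carbonyl carbon. It expected the hydride transfer to lead on those grounds. The forecaster assumed that a much stronger bond would hold the proton on nitrogen and that this transfer would lag. O4 should begin to pull on H3 only once negative charge had built up on oxygen.

The forecaster judged that conjugation of the phenyl ring with the carbonyl group would make C2 a little less eager to accept hydride. It reasoned that the same ring would also stabilize the developing charge and that the two effects would largely cancel. The methoxymethyl group should pull electron density from the carbonyl carbon and should lower the barrier slightly. The forecaster inferred its figure for the barrier from these effects.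

At the saddle point the hydride should stand roughly midway between boron and carbon. The proton should still sit close to nitrogen. The forecaster weighed the advanced hydride transfer against the proton transfer that should have hardly started. The forecaster concluded that the transition state would sit centrally along the path.

Now to the calculation. Barriers are counted from the complex of the two partners; unless something else is named they are given in electronic energy, in the gas phase, at ωB97M-V/def2-TZVP//B3LYP-D3(BJ)/def2-SVP. For this step the calculation gives a barrier of 16.9 kcal/mol in electronic energy above the complex of the two partners at ωB97M-V/def2-TZVP//B3LYP-D3(BJ)/def2-SVP in the gas phase. The blind forecast of 24.0 kcal/mol for the barrier in electronic energy above the complex of the two partners at ωB97M-V/def2-TZVP//B3LYP-D3(BJ)/def2-SVP in the gas phase was 7.1 kcal/mol too high.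

The whole step comes with a reaction energy in electronic energy between the minima at the two ends of the path at ωB97M-V/def2-TZVP//B3LYP-D3(BJ)/def2-SVP in the gas phase that comes to -16.4 kcal/mol. The cost of deforming the two molecules is the next item: the electronic distortion energy of partner A at B3LYP-D3(BJ)/def2-SVP in the gas phase, 19.8 kcal/mol, is larger than that of partner B, 15.3 kcal/mol. The distorted partners then meet with an electronic interaction energy of -33.7 kcal/mol between the two distorted partners at the transition state at B3LYP-D3(BJ)/def2-SVP in the gas phase. Across the frontier orbitals, the gap from the HOMO of partner B to the LUMO of partner A at B3LYP-D3(BJ)/def2-SVP, 7.1 eV, is larger than the gap from the HOMO of partner A to the LUMO of partner B at B3LYP-D3(BJ)/def2-SVP, 5.6 eV.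

Turning to the geometry, the bond taking shape at carbon appears in the optimised structure with H5-C2 measuring 1.41 Å at the transition state, set against H5-C2 measuring 1.11 Å at the product end of the path. The blind forecast of 1.45 Å for H5-C2 at the transition state was 0.04 Å too long, which counts as a hit.

On the nitrogen side the structure has H3-N3 measuring 1.15 Å, set against H3-N3 measuring 1.04 Å at the reactant end of the path. The blind forecast of 1.12 Å for H3-N3 at the transition state was 0.03 Å too short, which counts as a hit.

The two remaining bonds to hydrogen appear as H3-O4 measuring 1.35 Å and B5-H5 measuring 1.36 Å.

The look of the saddle point comes last. By bond order is meant the Wiberg bond order in the IAO basis, by charge the IAO charge, at B3LYP-D3(BJ)/def2-SVP. Among the bonds to the two moving hydrogens, the bond order of H5-C2 at the transition state, 0.39, is larger than that of H3-O4, 0.30, and the bond order of H3-N3 at the transition state, 0.59, is larger than that of B5-H5, 0.53. H5-C2 has covered 43% of the way to its product bond order at the transition state, and B5-H5 has covered 46% of the way to its product bond order. H3-O4 has covered 29% of the way to its product bond order, and H3-N3 has covered 29% of the way to its product bond order. Along the path the bonds change in one stage, with a synchronicity of 0.86 at the transition state. On average the four forming and breaking bonds stand at 37% of their change in bond order at the transition state. The blind forecast that the transition state would be central does not hold: the saddle point is early.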